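`C=C[N:2]=[N+:1]=[N-:3].FC(F)(F)[C:9]#[C:4]C(F)(F)F>>C=C[n:2]1[n:1][n:3][c:4](C(F)(F)F)[c:9]1C(F)(F)F`

`Fc1c(F)c(F)c([N:2]=[N+:1]=[N-:3])c(F)c1F.FC(F)(F)[C:9]#[C:4]C(F)(F)F>>Fc1c(F)c(F)c(-[n:2]2[n:1][n:3][c:4](C(F)(F)F)[c:9]2C(F)(F)F)c(F)c1F`

The two reactions drawn here belong to one class: read from left to right, each is a 1,3-dipolar cycloaddition of an azide to an alkyne.

Only the group on N2 differs between the two structures: the vinyl member carries a vinyl group there, and the pentafluorophenyl member carries a pentafluorophenyl group. Each reaction starts from an organic azide, a chain of three nitrogen atoms in which N2 bears the group, the central N1 carries the formal positive charge and the terminal N3 carries the formal negative charge. The partner in both members is one and the same alkyne: C9 and C4 are joined by a triple bond, and each of these carbons bears a trifluoromethyl group. Both reactions form the same two bonds, N2-C9 and N3-C4, and the drawing marks no bond as broken. C9-C4 and N1-N3 remain as bonds of the new ring, which N2, N1, N3, C4 and C9 close. Each product is a triazole, a five-membered ring of three nitrogen atoms and two carbon atoms. C4 and C9 keep their trifluoromethyl groups in the product, and N2 keeps the group that distinguishes the members. The vinyl group is attached through one carbon of its carbon-carbon double bond, which stands unchanged in the product. The pentafluorophenyl group is a six-membered carbon ring attached through one ring carbon, with fluorine on each of the other five. Either group sits directly on N2, an atom of the new bond N2-C9, at the opposite end of the azide chain from N3.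

All barriers here are electronic energies in the gas phase; both levels use one set of geometries, optimised at B3LYP-D3(BJ)/def2-SVP; gaps of 1.0 kcal/mol or less are left uncalled; a barrier means, for both members, the height above the separated molecules.

At B3LYP-D3(BJ)/def2-SVP, the vinyl member has a barrier of 8.5 kcal/mol and the pentafluorophenyl member one of 8.1 kcal/mol; with 0.4 kcal/mol between the two, the barriers are too close to call.

The vinyl member's barrier stands at 14.1 kcal/mol and the pentafluorophenyl member's at 13.0 kcal/mol at ωB97M-V/def2-TZVP; the gap is 1.1 kcal/mol, and the lower barrier is the pentafluorophenyl member's.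

The change from B3LYP-D3(BJ)/def2-SVP to ωB97M-V/def2-TZVP moves the vinyl member's barrier by +5.6 kcal/mol and the pentafluorophenyl member's by +4.9 kcal/mol; taken as the pentafluorophenyl member's barrier less the vinyl member's, the gap is -0.4 kcal/mol at B3LYP-D3(BJ)/def2-SVP and -1.1 kcal/mol at ωB97M-V/def2-TZVP, a move of 0.7 kcal/mol.

Over 510 counted pairs, made of 385 reactions of this class, a barrier's move has a median size of 6.0 kcal/mol, a gap's move one of 0.3 kcal/mol, and eight of ten gaps move by no more than 0.7 kcal/mol; where the gap is called at B3LYP-D3(BJ)/def2-SVP, in 267 pairs, the order holds at ωB97M-V/def2-TZVP in 231, turns in 1 and is too close to call in 35; this pair is among those counted.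

If a further pair of this class is in question, the gap at B3LYP-D3(BJ)/def2-SVP carries over to ωB97M-V/def2-TZVP as it is, within 0.7 kcal/mol in eight cases of ten; the barriers themselves move at least twice as far: 6.0 kcal/mol in the median against 0.3 kcal/mol; the 0.7 kcal/mol comes from the spread of the gaps' moves and says nothing of the error of either level.

Worked on this pair: a move of 0.7 kcal/mol, within the allowance of 0.7 kcal/mol; at B3LYP-D3(BJ)/def2-SVP the two are too close to call; at ωB97M-V/def2-TZVP the pentafluorophenyl member has the lower barrier.

How often such an estimate holds was counted on some computed cases of the class; for further cases it may hold less often.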